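`[CH2:2]=[NH+:6][CH2-:4].C[C:3]#[C:5]C(F)F`

Five atoms make up the ring in which the bonds change: C2, N6 and C4 from one partner, C3 and C5 from the other. Here is the whole reaction on one line, with those labels on the atoms: `[CH2:2]=[NH+:6][CH2-:4].C[C:3]#[C:5]C(F)F>>C[C:3]1=[C:5](C(F)F)[CH2:4][NH:6][CH2:2]1`. The step drawn here, read from left to right, is a 1,3-dipolar cycloaddition of an azomethine ylide to an alkyne.

Start with the nitrogen partner, a row of three heavy atoms. C2 is a methylene end joined to N6 by a double bond. N6 carries one hydrogen and a formal plus charge. C4 is the second methylene end, joined to N6 by a single bond and carrying a formal minus charge. The other partner brings two atoms to the ring, the carbons of the triple bond C3-C5. A methyl group stands on C3 and a difluoromethyl group on C5.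

Now read the right side of the arrow. Two bonds form, C2-C3 and C4-C5, and they close the ring. C2-N6 drops to a single bond. C3-C5 is a double bond on this side, with the methyl group and the difluoromethyl group on the same carbons as on the left. N6 stands between the two methylene groups, with one hydrogen and no formal charge. The pairing to watch is C2 with C3 and C4 with C5.

Two conventions come before any numbers. Charges are IAO charges and bond orders are Wiberg bond orders in the IAO basis. Unless something else is named, barriers are counted from the complex of the two partners and given in electronic energy, in the gas phase, at B3LYP-D3(BJ)/def2-SVP.

Where does the transition state lie? The transition state is reached at 30% of the stretch of the path in which the bonds change. At that place, look at C2-C3 and C4-C5. 30% of the way along the stretch of the path in which the bonds change, the electronic energy at B3LYP-D3(BJ)/def2-SVP in the gas phase lies 5.3 kcal/mol above the complex of the two partners; C2-C3 measures 2.56 Å (bond order 0.18), C4-C5 measures 2.55 Å (0.17). How high is the climb? The calculation finds a 5.3 kcal/mol barrier in electronic energy above the complex of the two partners at B3LYP-D3(BJ)/def2-SVP in the gas phase. Beside it stands a 4.5 kcal/mol barrier in electronic energy above the complex of the two partners at ωB97M-V/def2-TZVP//B3LYP-D3(BJ)/def2-SVP in the gas phase.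

Which of the two new bonds has come further at that place? At the transition state, C2-C3 and C4-C5 are about equally far along. And how far has the pair come? At the transition state the two forming bonds stand, on average, at 17% of their change in bond order; under 40% counts as early and over 60% as late, so it is early; the per cent of the stretch measures something else, the place on the way.

Do C2-C3 and C4-C5 change together, or one after the other? Along the path C2-C3 and C4-C5 change together. Bond by bond, C2-C3 has made half of its change by 55% of the stretch of the path in which the bonds change, and C4-C5 has made half of its change by 57% of that stretch. The path has a single stage.

The same two bonds, C2-C3 and C4-C5, are the ones to look at next. 76% of the way along the stretch of the path in which the bonds change, the electronic energy at B3LYP-D3(BJ)/def2-SVP in the gas phase lies 25.6 kcal/mol below the complex of the two partners; C2-C3 measures 1.90 Å (bond order 0.78), C4-C5 measures 1.94 Å (0.74). The path goes on beyond the point at 76% of that stretch: the energy there is still 50.8 kcal/mol above the minimum at the product end of the path. The whole step comes out with a reaction energy of -76.4 kcal/mol in electronic energy between the minima at the two ends of the path at B3LYP-D3(BJ)/def2-SVP in the gas phase.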